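Which groups stand on the reacting atoms? The reaction as drawn is `COC(=O)[N-:7]/[N+:6](C)=[N:4]/C.N#CC[CH:1]=[CH2:5]>>COC(=O)[N:7]1[N:6](C)[N:4](C)[CH2:5][C@@H:1]1CC#N`. In `C/[N:4]=[N+:6](\C)[N-:7]C(=O)OC` three nitrogens form a chain, N7, N6, N4. N7 carries the methoxycarbonyl group and the formal negative charge. N6 carries a methyl group and the formal positive charge, and a double bond joins it to N4, which carries a methyl group of its own. In `[CH2:5]=[CH:1]CC#N` the double bond joins C1 and C5. C5 is a methylene end with two hydrogens, and C1 carries one hydrogen and the cyanomethyl group.

Which end meets which? The chain has N7 and N4 as its ends, and the double bond has C1 and C5. The product as drawn joins N4 to C5 and N7 to C1. The nitrogen with the methoxycarbonyl group thus comes to stand beside the carbon with the cyanomethyl group, and the methyl-bearing N4 stands beside the methylene carbon.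

What becomes of the bonds? N4-C5 forms, and N7-C1 forms. N4-N6 drops to a single bond, and C5-C1 drops to a single bond. The cyano group and the ester group stand outside this change, and no bond within them is altered.

What does the product look like? Its ring counts five atoms as drawn, three nitrogens in a row and two carbons. Each nitrogen now has three single bonds and no formal charge. C5 is a ring methylene, and C1 is a stereocentre that keeps its hydrogen and its cyanomethyl group.

What shape does the step pass through? All of this happens in one step with one saddle point. At that saddle point the reacting atoms form a ring of five atoms, and the arrangement is exo.

Energies are electronic, at B3LYP-D3(BJ)/def2-SVP; the barrier is counted from the complex of the two partners; each number in a solvent rests on single points at the gas-phase geometries and is set against the gas phase; 0.5 kcal/mol or less counts as about the same.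

The calculation gives this step a barrier of 10.8 kcal/mol in the gas phase.

The conductor-like model raises the barrier by 2.7 kcal/mol in acetonitrile and raises it by 1.4 kcal/mol in toluene.

SMD raises the barrier by 2.3 kcal/mol in acetonitrile and raises it by 0.8 kcal/mol in toluene.

For toluene SMD leaves the barrier 0.6 kcal/mol below the conductor-like model's, the larger of the two gaps between the models.

Charges are IAO charges. The labelled atoms are the chain nitrogens N4, N6 and N7 and the alkene carbons C1 and C5, and at them N4-C5 and N7-C1 form while N4-N6 and C5-C1 each drop to a single bond. Signs aside, the labelled atoms bear 0.26 e less charge at the transition state than at the reactant end of the path. Take 100 steps computed alike whose labelled atoms bear over 0.10 e less charge, signs aside, at the transition state: acetonitrile in the conductor-like model lowers the barrier in 31 of them, leaves it about the same in 35 and raises it in 34; this step is among the 34 with the higher barrier; in SMD acetonitrile raises this step's barrier.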